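Take the drawing and read off what sits on the reacting atoms: `C[Se@:2](=[O:5])[CH2:3][CH2:1]c1cccc(F)c1>>C[Se:2][OH:5].Fc1cccc([CH:1]=[CH2:3])c1`. The step drawn here, read from left to right, is a selenoxide syn elimination.

What sits on selenium? Se2 carries a methyl group, the oxygen O5 drawn with a double bond, and the methylene carbon C3, and the drawing marks Se2 as a stereocentre. What sits next to it? C3 bears two hydrogens and is joined to C1, which gives a chain of two carbons between selenium and the ring. C1 is also a methylene carbon: it bears H1, one further hydrogen and a benzene ring, and that ring carries a fluorine at the meta position to the chain. How are the atoms that react linked to one another? O5 and H1 stand at the two ends of a path through Se2, C3 and C1.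

Which bonds change? One bond forms: H1-O5, as the oxygen on selenium takes the hydrogen from C1. Two bonds break in the same step: H1-C1 and C3-Se2. C1-C3, a single bond as drawn in the reactant, rises to a double bond.

What comes out? Two molecules. One is the alkene `[CH2:3]=[CH:1]c1cccc(F)c1`, with the new double bond between C1 and C3: C1 bears the ring and one hydrogen, and C3 is now a terminal methylene group. The other is `C[Se:2][OH:5]`, in which O5 bears the former H1 and a single bond to Se2, and Se2 keeps its methyl group.

Barriers from the reactant at its lowest located minimum, in electronic energy, in the gas phase, on geometries optimised at B3LYP-D3(BJ)/def2-SVP. The barrier of this step: 18.3 kcal/mol at B3LYP-D3(BJ)/def2-SVP; 20.5 kcal/mol at B3LYP-D3(BJ)/def2-TZVP; the move, +2.2 kcal/mol. Its class, 35 steps computed alike, has a median of +2.8 kcal/mol for that change, with eight of ten from +1.9 kcal/mol to +3.3 kcal/mol: this step lies inside that span. For a next step of this class computed alike: add the class's median to the barrier at B3LYP-D3(BJ)/def2-SVP and allow for 0.9 kcal/mol: in eight of ten or more of these steps the sum lay that near the barrier at B3LYP-D3(BJ)/def2-TZVP. This step's own sum, 21.1 kcal/mol, misses its barrier at B3LYP-D3(BJ)/def2-TZVP by 0.6 kcal/mol: within the allowance; without the median added the miss is 2.2 kcal/mol; this step is itself among the 35 steps counted.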